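Start with the drawing: `Clc1ccc([N:2]=[N+:5]=[N-:9])cc1.O=C1NC(=O)[CH:8]=[CH:1]1>>O=C1NC(=O)[C@@H:8]2[N:9]=[N:5][N:2](c3ccc(Cl)cc3)[C@H:1]12`. On the left, N2 of the azide carries an aryl ring with a chlorine at its para position, N5 sits in the middle of the nitrogen chain, and N9 is the open end. On the right, C1 and C8 are the two alkene carbons of the imide ring, and each sits next to a carbonyl group. N2-C1 and N9-C8 are the two bonds that form. The product has a new ring of five atoms, fused onto the imide ring.

The step drawn here, read from left to right, is a 1,3-dipolar cycloaddition of an azide to an alkene.

The forecaster reasoned that the two carbonyl groups would lower the empty orbital of the alkene. The azide should then pass electrons from its filled orbital into that alkene. The forecaster reasoned that this match would keep the barrier under that of an unactivated alkene. It expected some cost all the same, because the azide would have to bend out of line and the alkene would have to pyramidalise. The forecaster reasoned that two pi bonds would be traded for two sigma bonds, and it expected the step to release energy.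

To put figures on this, unless the sentence names something else, read every energy as electronic energy at ωB97M-V/def2-TZVP on geometries from B3LYP-D3(BJ)/def2-SVP in the gas phase and every barrier as measured from the separated molecules. The calculation gives a 15.9 kcal/mol barrier above the separated molecules, in electronic energy at ωB97M-V/def2-TZVP//B3LYP-D3(BJ)/def2-SVP in the gas phase. The blind forecast of 17.0 kcal/mol for the barrier in electronic energy above the separated molecules at ωB97M-V/def2-TZVP//B3LYP-D3(BJ)/def2-SVP in the gas phase lies 1.1 kcal/mol over the calculated value and counts as a hit.

Now for where the count begins. Taking the complex of the two partners as the zero gives a 23.0 kcal/mol barrier above the complex of the two partners, in electronic energy at ωB97M-V/def2-TZVP//B3LYP-D3(BJ)/def2-SVP in the gas phase.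

The method used for the geometries has its own gap between the two zeros. Counted from the complex of the two partners the barrier in electronic energy at B3LYP-D3(BJ)/def2-SVP in the gas phase is 9.2 kcal/mol higher than counted from the separated molecules. The depth of the complex is no sharp number here: in a double-zeta basis close partners borrow each other's basis functions, and that lowers both the complex and the transition state by a few kcal/mol against the separated molecules.

Next, keep the structures and change the method. One set of structures, the saddle point and the minima on both sides as optimised at B3LYP-D3(BJ)/def2-SVP, gives a barrier in electronic energy above the separated molecules in the gas phase of 9.7 kcal/mol at B3LYP-D3(BJ)/def2-SVP, 12.9 kcal/mol at PBE0-D3(BJ)/def2-TZVP, 15.4 kcal/mol at ωB97X-D/6-311+G(d,p) and 15.9 kcal/mol at ωB97M-V/def2-TZVP. Two of those figures can also be read as shifts. In electronic energy in the gas phase, the change from B3LYP-D3(BJ)/def2-SVP to PBE0-D3(BJ)/def2-TZVP//B3LYP-D3(BJ)/def2-SVP raises the barrier, counted from the separated molecules, by 3.2 kcal/mol. In electronic energy in the gas phase, the change from B3LYP-D3(BJ)/def2-SVP to ωB97X-D/6-311+G(d,p)//B3LYP-D3(BJ)/def2-SVP raises the barrier, counted from the separated molecules, by 5.7 kcal/mol.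

Last comes the medium around the molecules. The first solvent gets two readings. The barrier, counted from the separated molecules, moves by 0.4 kcal/mol on the way from the gas phase into a conductor-like polarizable continuum model of acetonitrile, at B3LYP-D3(BJ)/def2-SVP, in electronic energy: the two values count as about the same. The barrier, counted from the separated molecules, moves by 0.2 kcal/mol on the way from the gas phase into the SMD (solvation model based on density) continuum model of acetonitrile, at B3LYP-D3(BJ)/def2-SVP, in electronic energy: the two values count as about the same. The second solvent gets two readings as well. The barrier, counted from the separated molecules, moves by 0.3 kcal/mol on the way from the gas phase into a conductor-like polarizable continuum model of toluene, at B3LYP-D3(BJ)/def2-SVP, in electronic energy: the two values count as about the same. The barrier, counted from the separated molecules, moves by 0.1 kcal/mol on the way from the gas phase into the SMD (solvation model based on density) continuum model of toluene, at B3LYP-D3(BJ)/def2-SVP, in electronic energy: the two values count as about the same.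

That leaves the place where the step ends up. The path closes with a -21.5 kcal/mol reaction energy between the minima at the two ends of the path, in electronic energy at ωB97M-V/def2-TZVP//B3LYP-D3(BJ)/def2-SVP in the gas phase. The geometry method gives a -17.8 kcal/mol reaction energy between the minima at the two ends of the path, in electronic energy at B3LYP-D3(BJ)/def2-SVP in the gas phase. The separate molecules show a -28.6 kcal/mol reaction energy between the separate, relaxed molecules of the two sides, in electronic energy at ωB97M-V/def2-TZVP//B3LYP-D3(BJ)/def2-SVP in the gas phase. The blind forecast of -31.0 kcal/mol for the reaction energy in electronic energy between the separate, relaxed molecules of the two sides at ωB97M-V/def2-TZVP//B3LYP-D3(BJ)/def2-SVP in the gas phase lies 2.4 kcal/mol under the calculated value.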